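The forecaster could see the structures and the bonds that change, and it could see no number of the calculation. The reaction as drawn is `[CH:6](=[CH2:10])[CH2:8][O:9][c:7]1c([C@@H]2CCCCN2)c(O)c2[c:3]([cH:2]1)oc(-c1ccccc1)cc2=O>>c1cccc(-c2o[c:3]3[C@H:2]([C:7](C([C@@H]4CCCCN4)=C(c3c(=O)c2)O)=[O:9])[CH2:10][CH:6]=[CH2:8])c1`.

The reaction is the Claisen rearrangement of an allyl aryl ether.

In the reactant, O9 links C7 of the benzene ring to the allyl chain of C8, C6 and C10. C2 carries a hydrogen and sits between C7 and C3, and the ring carbon on the other side of C7 carries the piperidine ring. As drawn, C10-C2 forms and C8-O9 breaks. O9-C7 becomes double and C7-C2 becomes single. C2-C3 falls to a single bond as well. In the allyl chain, C6-C8 becomes double and C10-C6 falls to a single bond.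

The forecaster reasoned that the loss of the benzene ring in the product would be the main cost of the barrier. It thought that C2 would be strongly activated between two oxygen-bearing centres. It reasoned that the fused pyranone ring should give the benzene ring some bond localisation. The forecaster expected the piperidinyl group to push the allyl group towards C2. The forecaster judged that a hydrogen bond from the hydroxyl group would persist in the enol product and would have little net effect. It expected these features to bring the barrier slightly below that of the parent system.

The forecaster pictured a somewhat dissociative transition state. It reasoned that the step would be endothermic before any return of the benzene ring, so carbon-oxygen cleavage should be fairly late. The forecaster expected a strongly stretched C8-O9 bond and a forming C10-C2 bond that should be slightly longer.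

The zero is the minimum at the start of the path, in gas-phase electronic energy.

Energies and structures were obtained with OrbMol v2, which is a neural network potential.

The step comes with a barrier that comes to 34.3 kcal/mol. The blind guess of 35.0 kcal/mol for the barrier ended up 0.7 kcal/mol too high. The overall step carries a reaction energy of 1.0 kcal/mol from the first minimum to the last. The barrier comes from one starting conformer.

The geometry comes next. The reactant has C8-O9 measuring 1.43 Å at the reactant end, and the saddle point has C8-O9 at 2.00 Å at the saddle. As for the breaking bond, the guess of 2.15 Å for C8-O9 lay 0.15 Å too long.

Wiberg bond orders are those of GFN2-xTB. The saddle point carries a C8-O9 bond order of 0.37 in the transition state. Around the ring and the ether oxygen it shows a C7-C2 bond order of 1.20, a C2-C3 bond order of 1.23 and an O9-C7 bond order of 1.39. The allyl chain has a C6-C8 bond order of 1.44 and a C10-C6 bond order of 1.49. The new bond at C2 appears there with a C10-C2 bond order of 0.34.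

The product has C10-C2 measuring 1.56 Å at the product end of the path, and the saddle point has C10-C2 of length 2.17 Å at the saddle point. The guess of 2.30 Å for C10-C2 lay 0.13 Å too long. The potential mimics ωB97M-V/def2-TZVPD. A fit to DFT on related steps lowered the energy of the saddle point by three tenths of a kcal/mol.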